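`[Pd:1]([C@H:4](C(OC)=O)[CH2:6]c1c(CN(C)Cc2nnc(-c3ccco3)s2)c(ccc1)F)([Br:5])<-[P:3](C)(C)C`

The organic partner is a carbon chain attached to Pd1 through C4, which carries a methyl ester, and running on to C6, which carries H6 and a benzene ring. That ring bears, beside the chain, a methylene leading to a methylated amine, then another methylene, a thiadiazole and a terminal furan; a fluorine sits next to this arm. The step reads: `[Pd:1]([C@H:4](C(OC)=O)[CH2:6]c1c(CN(C)Cc2nnc(-c3ccco3)s2)c(ccc1)F)([Br:5])<-[P:3](C)(C)C>>[PdH:1]<-1([Br:5])(<-[P:3](C)(C)C)<-[CH:6](c2c(c(ccc2)F)CN(C)Cc2nnc(s2)-c2occc2)=[CH:4]1C(OC)=O`

The step is a beta-hydride elimination at palladium. Arrows mark atoms through which ligands lend electrons to the metal, and neighbouring carbons with arrows are held side-on as one unit. Behind the geometries and energies stands a neural network potential, OrbMol v2. As drawn, Pd1-H6 forms, and C6-H6 breaks; C6 joins Pd1 as part of the bound alkene. The ligands on Pd1 at the start include trimethylphosphine and bromide. At the start H6 and C6 are held by Pd1 in an agostic contact that is not drawn. At the start C4 stands across Pd1 from P3, at the end the former H6 from Br5, and no rearranged form was examined.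

The forecaster was given the kind of step, the drawing and a short note on the start, and no number. It reasoned that the start was already a side-on hold, with H6 and C6 both touching Pd1, so that little reorganisation remained, no ligand had to leave, and the barrier should be small, mostly the cost of carrying H6 from C6 to Pd1 while the C4-C6 unit rotated into the coordination plane. It judged that bromide, a weak opposing ligand, would tolerate the incoming hydride opposite it, and that the position opposite P3 was acceptable for a side-on alkene. The ester on C4 was taken to make the alkene electron-poor, a better acceptor of back-donation and a weaker donor, while the aryl group on C6 stabilised the forming double bond at the price of some crowding in the plane from its ortho substituent. The amine and heterocycle were set aside as remote, good for little beyond faint dispersion contacts. Weighing a strong metal-carbon bond and the agostic carbon-hydrogen bond against a metal-hydride bond and a bound conjugated alkene, it settled on a mildly uphill step. It placed the saddle point late, near the hydride-alkene product in geometry, with Pd1-H6 almost a full bond and C6-H6 well stretched.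

The results begin with the hydrogen in transit. C6-H6 is 1.23 Å at the outset and 1.67 Å at the top; on C6-H6 in the transition structure the forecaster gave 1.50 Å, which is 0.17 Å too short. At the top Pd1-H6 is 1.56 Å, at the finish 1.53 Å, and the guess for Pd1-H6 at the saddle, 1.60 Å, came out 0.04 Å too long. The contacts from Pd1 to the chain carbons come next. At the outset Pd1-C6 is 2.26 Å, at the top 2.23 Å, and at the top Pd1-C4 measures 2.15 Å; it is 2.05 Å at the outset and 2.26 Å at the finish. At the outset C4-C6 is 1.48 Å, at the top 1.41 Å, at the finish 1.36 Å. The remaining ligands complete the picture. Pd1-P3 reads 2.28 Å at the top, against 2.33 Å at the outset and 2.24 Å at the finish, and Pd1-Br5 comes to 2.48 Å at the top, against 2.44 Å at the outset and 2.55 Å at the finish. The bound alkene ends with its two groups on opposite sides of the double bond.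

The energetic account follows the geometric one. OrbMol v2 approximates ωB97M-V/def2-TZVPD; a small network trained at that level on like steps corrected the electronic energies. Zero-point energy is missing from the electronic energies, while a hydrogen moves in this step. Gas-phase electronic energy is meant, counted from the first minimum. The step needs a climb of 2.3 kcal/mol to the saddle point. The path started from one initial conformer. For the barrier the forecast came to 5.5 kcal/mol, 3.2 kcal/mol too high. The forecast's sign for the step is tested next. The step ends 1.5 kcal/mol below its start, and the guess for the end minus the start, 3.0 kcal/mol, proved 4.5 kcal/mol too high. In one direction, forward or back, the barrier lies near the method's error.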